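How high is the barrier when a ruthenium hydride meets an aryl aldehyde? The step sets a benzaldehyde, with a naphthyl group on the ring carbon beside the carbonyl, against a ruthenium hydride catalyst: `c1ccc([CH:1]=[O:5])c(-c2ccc3ccccc3c2)c1.[RuH:4]<-1<-2<-3<-4<-5<-6(<-[cH]7[cH]5[cH]4[cH]1[cH]2[cH]37)[N](S(=O)(C)=O)CC[NH2:6]6>>c1ccc([CH2:1][OH:5])c(-c2ccc3ccccc3c2)c1.[Ru:4]1<-2<-3<-4<-5<-6(<-[cH]7[cH]6[cH]5[cH]2[cH]3[cH]47)[NH:6]CC[N]1S(=O)(=O)C`. What happens here is a transfer of two hydrogens, one from ruthenium and one from nitrogen, to a carbonyl group. By the drawing, C1-H4 and O5-H6 form while Ru4-H4 and N6-H6 break. A neural network potential named OrbMol v2 supplied energies and geometries. At the start Ru4 holds benzene and a mesylated ethylenediamine. H4 sits on Ru4 and H6 on N6, the diamine closes a five-membered ring on the metal, and in the aldehyde C1 carries O5 and the aryl ring.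

The forecaster had the drawing, the kind of step, the method and a note on the starting form, but no number. The forecaster pictured one concerted, outer-sphere passage through a six-membered ring of Ru4, H4, C1, O5, H6 and N6, with the aldehyde held off the metal and O5 hydrogen-bonded to H6. It judged C1 a good acceptor, reasoning that the naphthyl group, turned out of the ring plane, shielded the carbonyl only slightly while weakening conjugation with the aryl ring. It weighed the mesyl group both ways, reasoning that it made H4 a poorer hydride donor but acidified H6 and stabilised the metal product. It also judged benzene a weak donor, which left the hydride moderately less reactive. It expected a low barrier from the hydrogen-bonded minimum, reasoning that the internal hydrogen bond offset much of the charge separation at the saddle. It expected the hydride to lead the proton at an early to middling saddle, with H4 only modestly stretched from the metal, still far from C1, and H6 largely on N6.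

Here is what the calculation found. OrbMol v2 approximates ωB97M-V/def2-TZVPD; a small network trained at that level on similar steps corrected its electronic energies. The two molecules lie together as one complex at the start and at the end. Gas-phase electronic energy is meant, counted from the starting form. The step takes a climb of 15.8 kcal/mol to the saddle point. A single arrangement and conformer of the partners was followed, and a lower one is not ruled out. End minus start comes to 0.9 kcal/mol, and the two count as level. The forecast of 8.0 kcal/mol for the barrier turned out 7.8 kcal/mol too low. Zero-point energy is missing from the electronic energies, while a hydrogen moves in this step.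

Now the geometry. At the saddle point the hydride lies nearer to carbon than to the metal but still bridges both, and the proton is on the move. C1-H4 is 1.24 Å at the top, and Ru4-H4 measures 1.85 Å at the top. For C1-H4 in the transition structure the forecast came to 1.65 Å, 0.41 Å too long. For Ru4-H4 at the transition state the guess came to 1.73 Å, 0.12 Å too short. At the top O5-H6 reads 1.31 Å, and at the top N6-H6 reads 1.19 Å. At the top O5-C1 measures 1.33 Å, and at the top Ru4-N6 measures 2.09 Å. At the top the angle Ru4-H4-C1 comes to 139°, and at the top the angle N6-H6-O5 comes to 165°. Two cautions remain. No bond lengths are given for the start and the end, as too few were checked. A stop on the way, at an ion pair in which only the hydride has moved, is not ruled out by this method, and it would mean a second saddle point.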